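At the reactant end of the path, before any bond has started to change, every atom of the step belongs to one bicyclic molecule, and the step as drawn is `CC(=O)[C:11]1=[CH:7][C@:8]2(C(F)(F)F)[C:3](=O)[O:10][C@H:4]1[CH:5]=[CH:6]2>>O=[C:3]=[O:10].CC(=O)[c:11]1[cH:4][cH:5][cH:6][c:8](C(F)(F)F)[cH:7]1`. The step drawn here, read from left to right, is a retro-Diels-Alder loss of carbon dioxide from the bicyclic adduct of a 2-pyrone and an alkyne.

The reactant, `CC(=O)[C:11]1=[CH:7][C@@:8]2(C(F)(F)F)[CH:6]=[CH:5][C@@H:4]1[O:10][C:3]2=O`, has two bridgehead carbons, C4 and C8, joined by three bridges of two atoms each. One bridge is the ester link O10-C3, with the carbonyl carbon C3 attached to C8 and the ring oxygen O10 attached to C4. The second bridge is the carbon-carbon double bond C6-C5, with C5 on C4 and C6 on C8. The third is the carbon-carbon double bond C7-C11, with C11 on C4 and C7 on C8. Each pair of bridges closes a six-membered ring, which gives three such rings in the reactant. C8 is a quaternary carbon: it bears the trifluoromethyl group and carries no hydrogen. C4 bears one hydrogen. C11 bears the acetyl group and is bonded directly to C4. C7 bears one hydrogen and stands next to C8, and C5 and C6 each bear one hydrogen and no further group.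

Two bonds break in this step, C8-C3 and C4-O10, one at each bridgehead, and no bond forms between atoms that were apart. Cutting these two bonds frees the ester bridge as `O=[C:3]=[O:10]`. In that molecule O10-C3 rises to a double bond, and the carbonyl oxygen on C3 stays in place, so C3 ends with two double bonds to oxygen. What remains is the six-membered carbon ring of C4, C5, C6, C8, C7 and C11, drawn as the benzene ring of `CC(=O)[c:11]1[cH:4][cH:5][cH:6][c:8](C(F)(F)F)[cH:7]1`. In this ring C8-C6, C8-C7, C5-C4 and C4-C11 each gain double-bond character, while C6-C5 and C7-C11, drawn double in the reactant, become ring bonds of the benzene ring. The hydrogens on C4, C5, C6 and C7 stay on their carbons. C8 keeps the trifluoromethyl group and C11 keeps the acetyl group, and in the product these two substituted carbons are joined through C7, which stands between them.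

A bond's progress is the share made of its change in Wiberg bond order from end to end of the path; the energies, electronic, in the gas phase, at B3LYP-D3(BJ)/def2-SVP, count from the minimum at the reactant end of the path. 14.6 kcal/mol up to the saddle point, -53.9 kcal/mol from end to end of the path. The saddle point in numbers: C8-C3 1.84 Å (bond order 0.56) and C4-O10 1.88 Å (bond order 0.47). The 372 steps of its class, computed alike, have a median of 39% for how far the two breaking bonds have come at the saddle point, and eight of ten lie between 36% and 41%; here it is 41% on the mean: this step lies at the upper edge of that span, within a point of its end. Up to a reaction energy of -53.4 kcal/mol, their median, these steps make up the more downhill half, with saddle points at a median of 39%; the other half at 39%: within a point of each other: in this class the two halves do not part; this step is of the more downhill half. Three classes computed alike, in the order of their median reaction energies, each with that median and with the median of how far the bonds have come at its saddle points: this step's own class, 372 steps: -53.4 kcal/mol, 39%; 32 steps of the kind a cycloreversion of a primary ozonide to a carbonyl oxide and a carbonyl compound: -10.1 kcal/mol, 54%; 224 steps of the kind a retro-Diels-Alder loss of an alkyne from a 7-oxanorbornadiene to a furan: +11.2 kcal/mol, 60%. Of every 100 steps of this step's class 0 have the bond in C8-C3's place further along at the saddle point, 83 the one in C4-O10's place, and in 17 the two are level or no call can be made; for this step no call can be made. A next step of this step's class has 3 points to allow for around the class's median: eight of ten or more of its steps keep within that.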